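Look at the two molecules as drawn. The diene is `C[C:4]1=[CH:2][CH:7]=[CH:1]C1`, a five-membered ring; C4 bears a methyl group, while C1 bears only a hydrogen. Its partner is `O=C[C:6](Br)=[CH2:5]`: C6 bears both the bromine and the aldehyde group, and C5 is a plain methylene end. Which bonds must change? C4-C5 forms and C1-C6 forms. C2-C7 rises to a double bond. C4-C2, C7-C1 and C5-C6 each drop to a single bond. The product is `C[C@@]12C=C[C@@H](C1)[C@](Br)(C=O)C2`. At the transition state the reacting atoms form a ring of six atoms; the approach is endo, with the aldehyde's carbonyl group s-cis to the C5-C6 double bond.

How high would you put the barrier from the drawing alone? The forecaster reasoned that the aldehyde group makes the alkene electron-poor and that the methyl group pushes electron density toward C1. It reasoned that a diene locked in a ring should react readily. It thought that two substituents on C6 would add something to the climb. For the reaction energy, the forecaster argued that trading two pi bonds for two sigma bonds should release a good deal of energy, and it thought that the quaternary carbon would take some of that back.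

Now you need a convention: barriers are counted from the separated molecules; unless something else is named they are given in electronic energy, in the gas phase, at ωB97M-V/def2-TZVP//B3LYP-D3(BJ)/def2-SVP. For this saddle point you get a barrier in electronic energy above the separated molecules at ωB97M-V/def2-TZVP//B3LYP-D3(BJ)/def2-SVP in the gas phase that comes to 10.9 kcal/mol. The blind forecast of 15.0 kcal/mol for the barrier in electronic energy above the separated molecules at ωB97M-V/def2-TZVP//B3LYP-D3(BJ)/def2-SVP in the gas phase came out 4.1 kcal/mol too high. On the energy of the whole step, the blind forecast of -34.0 kcal/mol for the reaction energy in electronic energy between the separate, relaxed molecules of the two sides at ωB97M-V/def2-TZVP//B3LYP-D3(BJ)/def2-SVP in the gas phase came out 2.2 kcal/mol too low.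

What does the same saddle point give in other kinds of energy? With zero-point energy you have a barrier in electronic energy with zero-point energy above the separated molecules at ωB97M-V/def2-TZVP//B3LYP-D3(BJ)/def2-SVP in the gas phase that comes to 12.8 kcal/mol. Next comes a barrier in enthalpy above the separated molecules at ωB97M-V/def2-TZVP//B3LYP-D3(BJ)/def2-SVP in the gas phase that comes to 12.2 kcal/mol. The harmonic free energy yields a barrier in free energy (harmonic, 1 atm) above the separated molecules at ωB97M-V/def2-TZVP//B3LYP-D3(BJ)/def2-SVP in the gas phase that comes to 26.4 kcal/mol. What is the treatment of low modes after Grimme? Each vibration's entropy is placed between that of a harmonic oscillator and that of a free rotor, closer to the rotor the softer the vibration, while zero-point energy and enthalpy stay harmonic. Treated this way, the calculation has a barrier in free energy (low modes after Grimme, 1 atm) above the separated molecules at ωB97M-V/def2-TZVP//B3LYP-D3(BJ)/def2-SVP in the gas phase that comes to 26.8 kcal/mol. Change the standard state and you read a barrier in free energy (low modes after Grimme, 1 M) above the separated molecules at ωB97M-V/def2-TZVP//B3LYP-D3(BJ)/def2-SVP in the gas phase that comes to 24.9 kcal/mol.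

Now keep the geometries and change the level: the barrier in electronic energy above the separated molecules in the gas phase, always with the saddle point and the minima on both sides as optimised at B3LYP-D3(BJ)/def2-SVP, comes to 4.8 kcal/mol at B3LYP-D3(BJ)/def2-SVP, 15.7 kcal/mol at B3LYP/6-31G(d), 7.2 kcal/mol at M06-2X/6-31G(d), 5.8 kcal/mol at PBE0-D3(BJ)/def2-TZVP and 10.9 kcal/mol at ωB97M-V/def2-TZVP. Against the geometry's own level, in electronic energy in the gas phase, the change from B3LYP-D3(BJ)/def2-SVP to B3LYP/6-31G(d)//B3LYP-D3(BJ)/def2-SVP raises the barrier, counted from the separated molecules, by 10.9 kcal/mol. Likewise, in electronic energy in the gas phase, the change from B3LYP-D3(BJ)/def2-SVP to M06-2X/6-31G(d)//B3LYP-D3(BJ)/def2-SVP raises the barrier, counted from the separated molecules, by 2.4 kcal/mol. And the medium? Going from the gas phase to the SMD (solvation model based on density) continuum model of toluene at B3LYP-D3(BJ)/def2-SVP, in electronic energy, raises the barrier, counted from the separated molecules, by 1.5 kcal/mol. For the other solvent, going from the gas phase to the SMD (solvation model based on density) continuum model of acetonitrile at B3LYP-D3(BJ)/def2-SVP, in electronic energy, raises the barrier, counted from the separated molecules, by 1.9 kcal/mol.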